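How high is the barrier for this tert-butyl carbamate to come apart on its own? Here is the step as drawn: `Cc1cc(=O)oc2cc(NC(=O)CN(c3cnccn3)[C:3](=[O:7])[O:2][C:5](C)(C)[CH3:9])ccc12>>Cc1cc(=O)oc2cc(NC(=O)CN(c3cnccn3)[C:3]([OH:7])=[O:2])ccc12.C[C:5](C)=[CH2:9]`. Read left to right, the step is a loss of isobutene from a tert-butyl carbamate.

Look first at the carbamate carbon, C3. In the reactant it carries a nitrogen, the carbonyl oxygen O7 and the oxygen O2, and O2 links it to the tert-butyl carbon C5. C9 is one of the three methyl carbons on C5, and H9 is one of the hydrogens on C9. The nitrogen on C3 also bears the pyrazine ring and a methylene group, which joins it to the amide and the coumarin unit.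

As drawn, O7-H9 forms, while O2-C5 and C9-H9 break. Between the two drawings, C3-O7 becomes single, C3-O2 becomes double and C5-C9 becomes double. One product is isobutene, and the other is the carbamic acid with the former H9 on O7.

At the saddle point, how long is each of the three bonds? How much bond remains in each, and how much double-bond character do C3-O2 and C5-C9 show?

Begin with an O2-C5 length of 1.47 Å at the reactant end and C9-H9 measuring 1.09 Å at the reactant end. Against these stand 1.42 Å for O7-H9 and 2.26 Å for O2-C5 and 1.25 Å for C9-H9 in the transition structure. Set beside them is O7-H9 measuring 0.98 Å at the end of the path.

Now to the bonding: Wiberg bond orders were computed with GFN2-xTB. The bonds to H9 come out as O7-H9 with a bond order of 0.27 at the transition state and C9-H9 with a bond order of 0.55. The link to the tert-butyl group shows O2-C5 with a bond order of 0.15. Around the carbamate carbon there are C3-O7 with a bond order of 1.36 and C3-O2 with a bond order of 1.48. On the isobutene side stands C5-C9 with a bond order of 1.37.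

Now the cost: the measure is gas-phase free energy (298 K, 1 atm, low modes after Grimme), from the minimum on the reactant side. OrbMol v2 (a neural network potential) supplied both geometries and energies. The potential imitates ωB97M-V/def2-TZVPD. A small network trained on related steps at the potential's target DFT level corrected the electronic energies. The carbamate faces an activation barrier of 33.9 kcal/mol. Where does the step finish? It closes with a 9.8 kcal/mol reaction energy between the path's two minima, the products lying together as one complex. One starting conformer stands behind the barrier. Thermal terms stem from the potential without the correction.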